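`FC(F)(F)c1cccc(/[N:8]=[CH:3]/[CH:7]=[N+:6]=[N-:4])c1`

The bond to make is N8-N4. That is the one new bond drawn. I look for a bond drawn as broken and find none. Here is the step as drawn: `FC(F)(F)c1cccc(/[N:8]=[CH:3]/[CH:7]=[N+:6]=[N-:4])c1>>FC(F)(F)c1cccc(-[n:8]2[n:4][n:6][cH:7][cH:3]2)c1`. The step drawn here, read from left to right, is a ring closure of an alpha-diazoimine to a 1,2,3-triazole.

I read the left side atom by atom. N8 carries the benzene ring and is drawn double to C3. C3 is joined to C7 by a single bond. C7 carries N6, and N6 carries N4 at the tip of the diazo group. N6 bears the formal plus charge and N4 the formal minus charge. The benzene ring also bears a trifluoromethyl group, and that group is drawn alike on both sides. Left and right hold the same atoms, so nothing enters or leaves.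

Now the right side. N8 is bonded to N4, so the chain closes on itself: N8, C3, C7, N6, N4. The new ring has five members. N8 now has three neighbours: C3, N4 and a carbon of the benzene ring. N4 has two, N8 and N6. C3 and C7 each keep a hydrogen. The right side shows no formal charges. C3-C7, N8-C3 and N6-N4 are ring bonds there.

Everything turns on N8 and N4, and I want numbers for them. I fix the terms. The level is B3LYP-D3(BJ)/def2-SVP in the gas phase and the energies are given in electronic energy, unless something else is named; a barrier is counted from the minimum at the reactant end of the path. The charges are IAO charges and the bond orders are of Wiberg's kind, in the IAO basis.

How long is N8-N4 on the climb? 25% of the way along the stretch of the path in which the bonds change the electronic energy at B3LYP-D3(BJ)/def2-SVP in the gas phase lies 7.5 kcal/mol above the minimum at the reactant end of the path; N8-N4 measures 2.34 Å (bond order 0.26).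

Where does the transition state lie? The transition state lies at 32% of the stretch of the path in which the bonds change.

How high is it? The climb comes out as a 7.6 kcal/mol barrier above the minimum at the reactant end of the path, in electronic energy at B3LYP-D3(BJ)/def2-SVP in the gas phase, beside a 9.9 kcal/mol barrier above the minimum at the reactant end of the path, in electronic energy at ωB97M-V/def2-TZVP//B3LYP-D3(BJ)/def2-SVP in the gas phase.

How far has the bond change come there? Judged by how far the bond change has come at the transition state, 22% (under 40% early, over 60% late), the transition state is early; the per cent of the stretch says where it lies on the way, which is another measure. Along the path the bonds change in one stage.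

Now N8-N4 again. What does it measure at the close of the stretch? 100% of the way along the stretch of the path in which the bonds change the electronic energy at B3LYP-D3(BJ)/def2-SVP in the gas phase lies 11.0 kcal/mol below the minimum at the reactant end of the path; N8-N4 measures 1.42 Å (bond order 1.15). At 100% of that stretch the path is not yet at its end: the energy there lies 6.1 kcal/mol above the minimum at the product end of the path. The step has a reaction energy of -17.1 kcal/mol between the minima at the two ends of the path, in electronic energy at B3LYP-D3(BJ)/def2-SVP in the gas phase.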